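Question: how does the step `C/[CH:3]=[N:8]/O.C[CH2:6][CH2:5][NH2:4]>>[NH:4]=[CH2:5].C[CH:3]([NH:8]O)[CH2:6]C` run along its path, and how high is its barrier?

Answer: in `C/[CH:3]=[N:8]/O` the carbon C3 carries a methyl group and a hydrogen and is double-bonded to N8, and N8 carries the hydroxyl group. In `C[CH2:6][CH2:5][NH2:4]` the nitrogen N4 carries H4 and a second hydrogen and sits on C5, and C5 is bonded to C6, which carries a methyl group. C6-C3 forms and H4-N8 forms. C5-C6 breaks and N4-H4 breaks. C5-N4 rises to a double bond and C3-N8 drops to a single bond. An ethyl group thus passes from C5 to C3, and H4 passes from N4 to N8. The ring of the transition state holds six atoms: C3, N8, H4, N4, C5 and C6.

The forecaster judged the cleavage of C5-C6 to be the difficulty. It reasoned that this saturated bond had no reason to leave on its own. It argued that alkyl groups were poor migrating groups in such cyclic transfers. The forecaster thought that C3 was only modestly electrophilic and that N8 was only a moderate proton acceptor. The forecaster concluded that the barrier would reflect these costs. The forecaster expected H4 to move ahead of C6 because hydrogen should shift more easily than carbon. The forecaster pictured two stages through a single saddle, the proton shift and then the carbon migration. The forecaster expected a roughly thermoneutral step, so the transition state should sit near the middle of the path.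

Unless something else is named, an energy here is an electronic energy at B3LYP-D3(BJ)/def2-SVP in the gas phase, and a barrier is counted from the complex of the two partners. Bond orders are Wiberg bond orders in the IAO basis and charges are IAO charges.

The bond to look at here is C5-C6: at 1% of the stretch of the path in which the bonds change the electronic energy at B3LYP-D3(BJ)/def2-SVP in the gas phase is 30.6 kcal/mol above the complex of the two partners, with C6-C3 at 2.65 Å (bond order 0.02), H4-N8 at 1.85 Å (0.07), C5-C6 at 1.77 Å (0.91), N4-H4 at 1.01 Å (0.86). Where does the transition state lie? The transition state lies at 51% of the stretch of the path in which the bonds change. The blind forecast that the transition state would be central holds: judged by how far the bond changes have come, the transition state is central. Around H4 and C6, at 51% of the stretch of the path in which the bonds change the electronic energy at B3LYP-D3(BJ)/def2-SVP in the gas phase is 79.1 kcal/mol above the complex of the two partners, with C6-C3 at 2.21 Å (bond order 0.44), H4-N8 at 1.35 Å (0.38), C5-C6 at 2.39 Å (0.33), N4-H4 at 1.20 Å (0.53). At 51% of that stretch the path is not yet at its end: the energy there lies 66.9 kcal/mol above the minimum at the product end of the path. The step has a 12.2 kcal/mol reaction energy in electronic energy between the minima at the two ends of the path at B3LYP-D3(BJ)/def2-SVP in the gas phase. At this level the step is more uphill than the roughly thermoneutral one that the forecaster expected.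

How high is the barrier? The calculation gives a barrier in electronic energy above the complex of the two partners at B3LYP-D3(BJ)/def2-SVP in the gas phase that comes to 79.1 kcal/mol. Beside it stands a barrier in electronic energy above the complex of the two partners at ωB97M-V/def2-TZVP//B3LYP-D3(BJ)/def2-SVP in the gas phase that comes to 87.6 kcal/mol. The blind forecast of 55.0 kcal/mol for the barrier in electronic energy above the complex of the two partners at B3LYP-D3(BJ)/def2-SVP in the gas phase came out 24.1 kcal/mol too low.

What do the two bonds at H4 do along the path? Along the path N4-H4 and H4-N8 change together. Next, the sequence at H4 and C6: the blind forecast that H4-N8 would change before C6-C3 along the path has the bond orders at the transition state leaning against it: they put C6-C3 slightly ahead, though not by enough on every measure for a firm call. How many stages does the path show? The forecast that the path would run in two stages does not hold: the path runs in one stage.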